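`C[N+:6](=[CH2:7])[N-:4]C(=O)C(F)(F)F.CN(C)C(=O)[C:8]#[CH:5]`

Two new bonds have to be made, C7-C8 and N4-C5, and nothing has to break outright: `C[N+:6](=[CH2:7])[N-:4]C(=O)C(F)(F)F.CN(C)C(=O)[C:8]#[CH:5]>>CN(C)C(=O)[C:8]1=[CH:5][N:4](C(=O)C(F)(F)F)[N:6](C)[CH2:7]1`. What gives way is multiple-bond character. C7-N6 drops to a single bond, and C8-C5 is a triple bond on the left and a double bond on the right.

Take the left partner, `C[N+:6](=[CH2:7])[N-:4]C(=O)C(F)(F)F`, atom by atom. N6 bears a methyl group and the plus charge, and it is double-bonded to C7, a methylene end. N4 is bonded to N6, has the minus charge and carries a carbonyl group with a trifluoromethyl group on it. The other partner is `CN(C)C(=O)[C:8]#[CH:5]`. C5 is the alkyne carbon with the hydrogen, and C8 is the alkyne carbon that carries the carbonyl of the dimethylamide group. The drawing pairs C7 with C8 and N4 with C5. The product, `CN(C)C(=O)[C:8]1=[CH:5][N:4](C(=O)C(F)(F)F)[N:6](C)[CH2:7]1`, holds a five-membered ring. Going round that ring, the atoms run N6, C7, C8, C5, N4 and back to N6. The product is drawn with no formal charges; N4 keeps its carbonyl group, N6 keeps its methyl group, and C8 and C5 keep their substituents.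

The step drawn here, read from left to right, is a 1,3-dipolar cycloaddition of an azomethine imine to an alkyne.

Now the numbers a chemist can plan with. For all that comes next, unless something else is named, an energy here is an electronic energy at B3LYP-D3(BJ)/def2-SVP in the gas phase and a barrier is counted from the complex of the two partners. The bond orders are of Wiberg's kind, in the IAO basis and the charges are IAO charges.

The pairs to watch are C7 with C8 and N4 with C5. In the calculation, 3% of the way along the stretch of the path in which the bonds change, the electronic energy at B3LYP-D3(BJ)/def2-SVP in the gas phase lies 7.6 kcal/mol above the complex of the two partners; C7-C8 measures 2.73 Å (bond order 0.06), N4-C5 measures 2.53 Å (0.08).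

Where does the transition state lie on this stretch? The transition state lies at 37% of the stretch of the path in which the bonds change. And what does it cost to get there? The climb comes out as a barrier of 12.6 kcal/mol at B3LYP-D3(BJ)/def2-SVP in the gas phase, in electronic energy, above the complex of the two partners. A second figure for the same climb is a barrier of 15.2 kcal/mol at ωB97M-V/def2-TZVP//B3LYP-D3(BJ)/def2-SVP in the gas phase, in electronic energy, above the complex of the two partners.

How far have the two new bonds come at that top? Early or late is judged here by the bond orders: on average the two forming bonds have come 27% of their way at the transition state (early under 40%, late over 60%), which makes it early; the place on the way, in per cent of the stretch, is a second measure. The path runs in one stage.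

Then back to C7-C8 and N4-C5, on the other side of the top. In the computed path, 51% of the way along the stretch of the path in which the bonds change, the electronic energy at B3LYP-D3(BJ)/def2-SVP in the gas phase lies 9.8 kcal/mol above the complex of the two partners; C7-C8 measures 2.02 Å (bond order 0.51), N4-C5 measures 2.09 Å (0.45).

The point at 51% of that stretch is not the path's end: its energy stands 62.7 kcal/mol above the minimum at the product end of the path. Over the whole step the calculation gives a reaction energy of -52.9 kcal/mol at B3LYP-D3(BJ)/def2-SVP in the gas phase, in electronic energy, between the minima at the two ends of the path.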